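The question: what does exchanging the isopropyl group of a nitrile oxide for a 3-fluorophenyl group do to the barrier of its cycloaddition to a trifluoromethyl alkyne, and what does the transition state look like in each case?

In the isopropyl member the reaction is `CC(C)[C:9]#[N+:1][O-:5].C[C:6]#[C:4]C(F)(F)F>>CC(C)[c:9]1[n:1][o:5][c:6](C)[c:4]1C(F)(F)F`. In the 3-fluorophenyl member the nitrile oxide is `[O-:5][N+:1]#[C:9]c1cccc(F)c1`, and the alkyne `C[C:6]#[C:4]C(F)(F)F` stays as it was. In that alkyne C4 carries the trifluoromethyl group and C6 carries the methyl group. The varied group stands on C9, directly on a reacting atom. C9-C4 forms and O5-C6 forms, and these two new bonds close the ring of the product.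

The forecaster reasoned that the alkyne would be electron-poor and that a dipole with a higher filled orbital should meet a lower barrier. An isopropyl group was expected to donate electrons and to leave the dipole easy to bend. The 3-fluorophenyl group should conjugate with the dipole and should draw electron density away through its fluorine. The forecaster judged that any penalty from the isopropyl group beside C9 would weigh less than this electronic advantage. The forecaster concluded that the isopropyl member would have the lower barrier and guessed a size for the gap.

Unless something else is named, an energy here is an electronic energy at ωB97M-V/def2-TZVP on geometries from B3LYP-D3(BJ)/def2-SVP in the gas phase and a barrier is counted from the separated molecules. Now the barriers. The blind forecast that the isopropyl member would have the lower barrier holds: the barrier in electronic energy above the separated molecules at ωB97M-V/def2-TZVP//B3LYP-D3(BJ)/def2-SVP in the gas phase for the 3-fluorophenyl member, 12.4 kcal/mol, is higher than that for the isopropyl member, 10.4 kcal/mol. As to the size of the gap, the blind forecast of 2.0 kcal/mol for the gap by which the isopropyl member would lie below the other, both barriers taken in electronic energy above the separated molecules at ωB97M-V/def2-TZVP//B3LYP-D3(BJ)/def2-SVP in the gas phase, came out exactly right, which counts as a hit. The barrier in electronic energy above the separated molecules at ωB97M-V/def2-TZVP//B3LYP-D3(BJ)/def2-SVP in the gas phase of the 3-fluorophenyl member lies 2.0 kcal/mol above that of the isopropyl member.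

Each member's saddle point comes next. The varied group stands on C9. The bond to ask about is therefore C9-C4, with O5-C6 at the other end of the dipole. Bond orders are Wiberg bond orders in the IAO basis and charges are IAO charges, at B3LYP-D3(BJ)/def2-SVP. At the transition state of the isopropyl member, C9-C4 and O5-C6 are about equally far along. Likewise, at the transition state of the 3-fluorophenyl member, C9-C4 and O5-C6 are about equally far along. As for the place on the path, the transition state is early in both members. Across the reacting atoms, the two members are about the same in the mean share of their change in bond order that the two forming bonds have made, the charge on C9, the charge on C4, the charge on C6 and the synchronicity, all at the transition state. The oxygen end remains to be read: the calculation has O5 with a charge of -0.32 e at the transition state of the isopropyl member, beside O5 with a charge of -0.30 e at the transition state of the 3-fluorophenyl member.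

The step ends at the finished rings, `Cc1onc(C(C)C)c1C(F)(F)F` and `Cc1onc(-c2cccc(F)c2)c1C(F)(F)F`. For these two products, the reaction energy in electronic energy between the separate, relaxed molecules of the two sides at ωB97M-V/def2-TZVP//B3LYP-D3(BJ)/def2-SVP in the gas phase for the isopropyl member, -88.3 kcal/mol, and that for the 3-fluorophenyl member, -87.8 kcal/mol, are about the same. For the last comparison, the barrier in electronic energy above the separated molecules at B3LYP-D3(BJ)/def2-SVP in the gas phase for the isopropyl member, 5.6 kcal/mol, is lower than that for the 3-fluorophenyl member, 8.2 kcal/mol.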